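We begin at the reactant end of the path, with the step drawn as `CCO[C:3](=[O:5])[CH2:8][SiH:2](C)C>>CCO[C:3]([O:5][SiH:2](C)C)=[CH2:8]`. On its own, the reactant is `CCOC(=O)C[SiH](C)C` and the product is `C=C(OCC)O[SiH](C)C`.

In the reactant, Si2 carries one hydrogen and two methyl groups, and its fourth bond goes to the methylene carbon C8. C8 is joined to C3, the carbon of the ester group. C3 holds the ethoxy oxygen on one side and, by a double bond, the carbonyl oxygen O5 on the other. Si2 and O5 are not bonded to each other here: between them stand C8 and C3.

In the product, Si2 is bonded to O5 and keeps its hydrogen and its two methyl groups. C8 is a methylene end, joined to C3 by a carbon-carbon double bond. C3 carries two oxygens by single bonds, the ethoxy oxygen and O5. At silicon, Si2-O5 forms and Si2-C8 breaks. In the chain between, C8-C3 rises to a double bond and C3-O5 drops to a single bond.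

The step drawn here, read from left to right, is a 1,3-shift of a silyl group from carbon to oxygen.

The atoms to watch along the path are Si2, O5 and C8. What follows is electronic energy at B3LYP-D3(BJ)/def2-SVP in the gas phase wherever nothing else is named, with each barrier counted from the minimum at the reactant end of the path. Charges are IAO charges and bond orders are Wiberg bond orders in the IAO basis. What separates Si2 from O5 and from C8 at the opening of the stretch in which the bonds change? At 2% of the stretch of the path in which the bonds change the electronic energy at B3LYP-D3(BJ)/def2-SVP in the gas phase is 18.0 kcal/mol above the minimum at the reactant end of the path, with Si2-O5 at 2.49 Å (bond order 0.07), Si2-C8 at 1.95 Å (0.80).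

The next matter is the saddle point. Where does the transition state lie? The transition state lies at 58% of the stretch of the path in which the bonds change.

How high is the barrier to it? The calculation gives a barrier in electronic energy above the minimum at the reactant end of the path at B3LYP-D3(BJ)/def2-SVP in the gas phase that comes to 38.4 kcal/mol. Next to it stands a barrier in electronic energy above the minimum at the reactant end of the path at ωB97M-V/def2-TZVP//B3LYP-D3(BJ)/def2-SVP in the gas phase that comes to 34.9 kcal/mol.

How far has the change in bond order gone at the transition state, counting Si2-O5 and Si2-C8? The two forming and breaking bonds have made 55% of their change in bond order at the transition state, on average: by that measure (under 40% early, over 60% late) it is central; where it lies on the way, in per cent of the stretch, is another measure.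

The path has a single stage.

What separates Si2 from O5 and from C8 at the closing reach of that stretch? At 99% of the stretch of the path in which the bonds change the electronic energy at B3LYP-D3(BJ)/def2-SVP in the gas phase is 22.2 kcal/mol above the minimum at the reactant end of the path, with Si2-O5 at 1.76 Å (bond order 0.70), Si2-C8 at 2.74 Å (0.04). The point at 99% of that stretch is not the path's end: its energy stands 13.7 kcal/mol above the minimum at the product end of the path. The step carries a reaction energy in electronic energy between the minima at the two ends of the path at B3LYP-D3(BJ)/def2-SVP in the gas phase that comes to 8.5 kcal/mol.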